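A: The forecaster thought the five-membered ring with its two adjacent carbonyl groups should be the place to look.

B: Which structures are we reading?

A: This one, as drawn: `Fc1cccc([C:4]2=[CH:10][C:3](=[O:7])[C:1](=[O:2])[O:5]2)c1>>Fc1cccc([C:4]([CH:10]=[C:3]=[O:7])=[O:5])c1.[C-:1]#[O+:2]`.

B: And what kind of step is that?

A: As drawn, from left to right, this step is a loss of carbon monoxide from a furan-2,3-dione to an alpha-oxoketene.

B: Walk me through the atoms.

A: The ring holds five atoms: C1, C3, C10, C4 and O5. C1 is the carbonyl carbon that carries O2. It sits between O5 and C3. O5 is joined to C4, C4 carries the fluorinated aryl ring and a double bond to C10, and C3 carries O7.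

B: So which bonds go?

A: O5-C1 and C1-C3 break, and C1 leaves with O2 as carbon monoxide, with C1-O2 rising to a triple bond. In what stays behind, O5-C4 rises to a double bond, C10-C4 drops to a single bond and C3-C10 rises to a double bond. O7 stays on C3, which ends as the ketene carbon.

B: Does any new bond join two atoms that were apart?

A: As drawn, none. Each change in the chain is a change of order between neighbours.

B: What did the forecaster make of the two breaking bonds?

A: The forecaster judged O5-C1 to be the weaker and more polarised of the two. The forecaster expected that bond to be stretched further at the transition state. The forecaster expected C1-C3 to trail, because its cleavage should make the carbonyl at C3 begin to rehybridise toward the linear ketene.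

B: And the look of the saddle point?

A: Both bonds should be clearly stretched there with neither broken. The carbonyl at C4 should be partly formed. That would put the transition state in the middle of the path.

B: The height of the barrier?

A: The forecaster reasoned that two ring bonds must break and that the conjugation of the cyclic enol ester must go. Heating should be needed to pass the barrier. The fluorine on the aryl ring should be too remote to shift it.

B: Now the calculation. What are the two bonds at the start?

A: The optimised ring has an O5-C1 distance of 1.39 Å at the reactant end of the path and a C1-C3 distance of 1.56 Å.

B: And O5-C1 at the saddle point?

A: The optimised structure there has an O5-C1 distance of 2.07 Å at the transition state. The forecast of 1.98 Å for O5-C1 is 0.09 Å shorter than the calculated value and counts as a hit.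

B: C1-C3?

A: That bond comes out with a C1-C3 distance of 2.07 Å. The forecast of 1.75 Å for C1-C3 is 0.32 Å shorter than the calculated value.

B: Is this a true saddle point, and what moves across it?

A: It has a single imaginary frequency of 265i cm-1. O5-C1 makes up 35% of the stretching of the two breaking bonds in the imaginary mode, and C1-C3 makes up 65% of the stretching of the two breaking bonds in the imaginary mode.

B: Can we put a scale on the bonds?

A: Charges are IAO charges and bond orders are Wiberg bond orders in the IAO basis, at B3LYP-D3(BJ)/def2-SVP.

B: How far have the two breaking bonds come, then?

A: The bond order of C1-C3 at the transition state, 0.36, is larger than that of O5-C1, 0.25. O5-C1 has made 76% of its change in bond order at the transition state, and C1-C3 has made 59% of its change in bond order.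

B: And the bonds around them?

A: The same structure shows an O5-C4 bond order of 1.56, a C10-C4 bond order of 1.20 and a C3-C10 bond order of 1.44.

B: Place the transition state on the path, then.

A: On average the two breaking bonds stand at 67% of their change in bond order. The blind forecast that the transition state would be central does not hold: this is a late transition state.

B: Does the path break into parts?

A: Along the path the bonds change in one stage, and along the path O5-C1 changes before C1-C3. The two breaking bonds give a synchronicity of 0.87 at the transition state.

B: What does all that cost?

A: The level is PBE0-D3(BJ)/def2-SVP//B3LYP-D3(BJ)/def2-SVP in the gas phase and the energies are given in electronic energy, unless something else is named; a barrier is counted from the minimum at the reactant end of the path. End to end, the calculation has a reaction energy in electronic energy between the minima at the two ends of the path at PBE0-D3(BJ)/def2-SVP//B3LYP-D3(BJ)/def2-SVP in the gas phase that comes to 26.8 kcal/mol.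

B: And the saddle point above the reactant?

A: With the saddle point and the minima on both sides kept as optimised at B3LYP-D3(BJ)/def2-SVP, the barrier in electronic energy above the minimum at the reactant end of the path in the gas phase comes to 28.1 kcal/mol at B3LYP-D3(BJ)/def2-SVP, 27.3 kcal/mol at B3LYP/6-31G(d), 28.9 kcal/mol at M06-2X/def2-TZVP, 32.0 kcal/mol at PBE0-D3(BJ)/def2-TZVP and 34.3 kcal/mol at PBE0-D3(BJ)/def2-SVP. The blind forecast of 33.0 kcal/mol for the barrier in electronic energy above the minimum at the reactant end of the path at PBE0-D3(BJ)/def2-SVP//B3LYP-D3(BJ)/def2-SVP in the gas phase lies 1.3 kcal/mol under the calculated value and counts as a hit. On the same geometries the more reliable ωB97M-V/def2-TZVP gives this step a barrier of 27.7 kcal/mol and a reaction energy of +11.9 kcal/mol.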